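`Fc1ccc(-c2cnc[c:7]([N:6]=[N+:5]=[N-:1])[n:8]2)cc1`

Read as drawn, the reactant carries an azide group on C7, and C7 stands next to the ring nitrogen N8 in a six-membered ring that holds two nitrogens. The other neighbour of N8 is the ring carbon that bears the fluorophenyl group. The azide chain runs from C7 through N6 and N5 to N1, with the formal positive charge on N5 and the formal negative charge on N1. The step is `Fc1ccc(-c2cnc[c:7]([N:6]=[N+:5]=[N-:1])[n:8]2)cc1>>Fc1ccc(-c2cnc[c:7]3[n:6][n:5][n:1][n:8]23)cc1`. As drawn, from left to right, this step is an azide-tetrazole ring closure.

The terminal nitrogen N1 and the ring nitrogen N8 are the two ends of the new bond: N8-N1 forms. The product as drawn carries no formal charges. It has a five-membered ring fused to the six-membered ring, and the fluorophenyl group remains on its carbon. The drawn structures name the atoms involved and leave the energies open.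

The saddle point and the minima on both sides were optimised at B3LYP-D3(BJ)/def2-SVP in gas phase; every other level here is a single point on those geometries. How high is the barrier at the level of the optimisation? What barrier does each of the other levels assign to this saddle point? And what reaction energy comes with each level?

What follows is electronic energy at B3LYP-D3(BJ)/def2-SVP in the gas phase, with each barrier counted from the reactant at its lowest located minimum, wherever nothing else is named. The optimised structures give a barrier of 21.5 kcal/mol at B3LYP-D3(BJ)/def2-SVP in the gas phase, in electronic energy, above the reactant at its lowest located minimum. The first single point returns a barrier of 19.1 kcal/mol at B3LYP/6-31G(d)//B3LYP-D3(BJ)/def2-SVP in the gas phase, in electronic energy, above the reactant at its lowest located minimum. The second yields a barrier of 21.7 kcal/mol at PBE0-D3(BJ)/def2-SVP//B3LYP-D3(BJ)/def2-SVP in the gas phase, in electronic energy, above the reactant at its lowest located minimum. The third arrives at a barrier of 20.2 kcal/mol at PBE0-D3(BJ)/def2-TZVP//B3LYP-D3(BJ)/def2-SVP in the gas phase, in electronic energy, above the reactant at its lowest located minimum.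

Now the two minima. The optimised structures give a 4.3 kcal/mol reaction energy at B3LYP-D3(BJ)/def2-SVP in the gas phase, in electronic energy, between the reactant and the product, each at its lowest located minimum. The first single point assigns a 1.4 kcal/mol reaction energy at B3LYP/6-31G(d)//B3LYP-D3(BJ)/def2-SVP in the gas phase, in electronic energy, between the reactant and the product, each at its lowest located minimum. The second yields a 0.1 kcal/mol reaction energy at PBE0-D3(BJ)/def2-SVP//B3LYP-D3(BJ)/def2-SVP in the gas phase, in electronic energy, between the reactant and the product, each at its lowest located minimum. The third arrives at a -1.7 kcal/mol reaction energy at PBE0-D3(BJ)/def2-TZVP//B3LYP-D3(BJ)/def2-SVP in the gas phase, in electronic energy, between the reactant and the product, each at its lowest located minimum.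

How far does each single-point barrier stand from that of the level where the geometry was found? For the first, going from B3LYP-D3(BJ)/def2-SVP to B3LYP/6-31G(d)//B3LYP-D3(BJ)/def2-SVP, in electronic energy in the gas phase, lowers the barrier, counted from the reactant at its lowest located minimum, by 2.4 kcal/mol. For the second, going from B3LYP-D3(BJ)/def2-SVP to PBE0-D3(BJ)/def2-SVP//B3LYP-D3(BJ)/def2-SVP, in electronic energy in the gas phase, moves the barrier, counted from the reactant at its lowest located minimum, by 0.2 kcal/mol: the two values count as about the same. For the third, going from B3LYP-D3(BJ)/def2-SVP to PBE0-D3(BJ)/def2-TZVP//B3LYP-D3(BJ)/def2-SVP, in electronic energy in the gas phase, lowers the barrier, counted from the reactant at its lowest located minimum, by 1.3 kcal/mol.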